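In `C[C:2]#[CH:6].Cl[B:3](Cl)[Cl:8]>>C/[C:2](=[CH:6]/[B:3](Cl)Cl)[Cl:8]`, C6-B3 forms, C2-Cl8 forms and B3-Cl8 breaks. As drawn, from left to right, this step is a haloboration of an alkyne, boron and the halogen adding to one side over four centres. On the reactant side stand two molecules. Propyne, `[CH:6]#[C:2]C`, has its triple bond between C2 and C6, with a methyl group on C2 and one hydrogen on the terminal carbon C6. Boron trichloride, `Cl[B:3](Cl)[Cl:8]`, carries three chlorine atoms on B3, and Cl8 is one of them. The product side holds a single molecule, `C/[C:2]([Cl:8])=[CH:6]/[B:3](Cl)Cl`, a dichloroborane with an alkenyl group on boron. Cl8 passes from B3 to C2, which now bears Cl8 and the methyl group. C6 bears B3 and its hydrogen, and B3 bears C6 and two chlorine atoms. C2 and C6 are joined by a double bond, and in the drawing B3 and Cl8 stand on the same side of it. The two levels differ in how the energy is computed, not in the structures: the geometries are those of B3LYP-D3(BJ)/def2-SVP; electronic energies in the gas phase are used throughout; a reaction energy is the difference between the separate, relaxed molecules of the two sides. This step's reaction energy is -22.7 kcal/mol at B3LYP-D3(BJ)/def2-SVP and -19.3 kcal/mol at ωB97M-V/def2-TZVP; the shift is +3.4 kcal/mol. Over 62 counted steps of this class, the shift has a median of +3.8 kcal/mol, eight of ten from +2.6 kcal/mol to +4.3 kcal/mol; among those counted, this step lies inside that span. For a further step in this class, its reaction energy at B3LYP-D3(BJ)/def2-SVP plus 3.8 kcal/mol stands for the one at ωB97M-V/def2-TZVP, allowing 1.2 kcal/mol (how far that span reaches from its median); it is the shift's spread that the margin measures: how near either level comes to the true value is another matter. This step by the rule: -22.7 kcal/mol plus 3.8 kcal/mol comes to -18.9 kcal/mol; at ωB97M-V/def2-TZVP the calculation gives -19.3 kcal/mol; the two values lie 0.4 kcal/mol apart, inside the margin.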